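`CCC(=O)[C@@:3](C)([CH2:7][CH:8]=[CH2:2])[CH:5]=[CH2:6]>>CCC(=O)/[C:3](C)=[CH:5]/[CH2:6][CH2:2][CH:8]=[CH2:7]`

`C[C@:3](C(F)(F)C(F)(F)F)([CH2:7][CH:8]=[CH2:2])[CH:5]=[CH2:6]>>C/[C:3](C(F)(F)C(F)(F)F)=[CH:5]\[CH2:6][CH2:2][CH:8]=[CH2:7]`

The two reactions shown share their class: either one, taken from left to right as drawn, is a Cope rearrangement.

Single change between the two structures: the group on C3, a propanoyl group in the propanoyl member and a pentafluoroethyl group in the pentafluoroethyl member. Left-hand side of each reaction: an open-chain diene whose C3 has four carbon neighbours, namely that group, a methyl group, a vinyl arm made of C5 and C6, and an allyl arm running C7, C8, C2. Right-hand side: again an open-chain diene, now with its double bonds at the two ends of the chain, C3 to C5 at one end and C8 to C7 at the other, and C6 and C2 as the saturated carbons between them.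

Bond changes, the same for both members: C2-C6 forms and C7-C3 breaks. C3-C5 rises to a double bond. C8-C7 rises to a double bond. C2-C8 drops to a single bond. C5-C6 drops to a single bond.

Where the changed group sits: directly on C3, an atom whose bonds change, on both sides. On the left, C3 is a saturated carbon that also holds C7. On the right, C3 is one end of the double bond to C5. The propanoyl group is attached through its carbonyl carbon, the pentafluoroethyl group through its carbon with two fluorines.

The structures of reactants and products were optimised once, in the gas phase, and both media use them; the level B3LYP-D3(BJ)/def2-SVP and electronic energy are common to the four reaction energies; right-hand side less left-hand side, taken between the reactant and the product, each at its lowest located minimum: that is either member's reaction energy; lower means further towards the negative; at 1.0 kcal/mol or less apart, two reaction energies are too close to call.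

In the gas phase the reaction energy of the propanoyl member is -5.2 kcal/mol and that of the pentafluoroethyl member -4.6 kcal/mol; neither is named as the lower, since 0.6 kcal/mol is too close to call.

The propanoyl member has a reaction energy of -6.2 kcal/mol in a conductor-like polarizable continuum model of acetonitrile, the pentafluoroethyl member one of -4.6 kcal/mol: the propanoyl member is lower in reaction energy by 1.6 kcal/mol.

Subtracting the propanoyl member's reaction energy from the pentafluoroethyl member's gives the energy of a formal exchange: the pentafluoroethyl member's reaction forwards, the propanoyl member's backwards.

Putting the conductor-like model of acetonitrile in place of the gas phase shifts the propanoyl member's reaction energy by -1.0 kcal/mol and the pentafluoroethyl member's by 0.0 kcal/mol; the difference was +0.6 kcal/mol and becomes +1.6 kcal/mol: a change of 1.0 kcal/mol.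

The count for this class covers 218 pairs built from 172 reactions: 0.3 kcal/mol is the median size of a difference's change, 0.3 kcal/mol that of a reaction energy's shift; in eight pairs out of ten the change is 0.7 kcal/mol or less; ranking is possible in the gas phase for 157 pairs: in the conductor-like model of acetonitrile the ranking comes out the same in 147, opposite in none, too close to call in 10; this pair is one of the pairs counted for the class.

For one more pair from the class, the difference in the conductor-like model of acetonitrile can be put equal to the one in the gas phase, a rule that is off by 0.7 kcal/mol or less eight times out of ten; the ranking is kept in 147 of 157 ranked pairs; in this class one reaction energy alone shifts no more than a difference changes: 0.3 kcal/mol against 0.3 kcal/mol in the median; whether the continuum model is right in itself, these counts do not say.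

Carried over unchanged, this pair's difference would be off by 1.0 kcal/mol, outside the 0.7 kcal/mol allowed; the call is too close in the gas phase; in the conductor-like model of acetonitrile the lower reaction energy belongs to the propanoyl member.

How often such an estimate holds was counted on some computed cases of the class; for further cases it may hold less often.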